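`CC(C)/[CH:2]=[S+:5]/[O-:9].C[C:1]#[C:3]c1ccco1`

Notes to self on this step. An isopropyl group sits on C2, and C2 is bound to S5, which carries O9. On the other partner a methyl group sits on C1 and a furan ring sits on C3, with C1 and C3 joined by the triple bond. The whole step as drawn: `CC(C)/[CH:2]=[S+:5]/[O-:9].C[C:1]#[C:3]c1ccco1>>CC(C)[C@@H:2]1[S:5][O:9][C:3](c2ccco2)=[C:1]1C`.

The step drawn here, read from left to right, is a 1,3-dipolar cycloaddition of a sulfine (a thiocarbonyl oxide) to an alkyne.

Reading the drawing, C2-C1 and O9-C3 are the two bonds that form, and they close a ring of five atoms: C2, S5, O9, C3, C1. C2-S5 drops to a single bond. C1-C3 drops from a triple to a double bond.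

How high should the barrier be? The forecaster judged that the groups on C2, C1 and C3 would charge the transition state some cost. It reasoned that a sulfine should be a fairly reactive partner, and it expected a barrier in the ordinary range for additions to unactivated alkynes.

And the energy of the whole step? The forecaster reasoned that giving up a weak alkyne pi bond for two sigma bonds should make the step strongly exothermic, and that the new ring double bond would stay conjugated with the furan. It judged that the weak sulfur-oxygen single bond, the lost dipolar stabilisation and the tighter surroundings of C2 would pay part of that back. It expected a clearly downhill step on balance.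

Now the numbers. Unless something else is named, an energy here is an electronic energy at ωB97M-V/def2-TZVP on geometries from B3LYP-D3(BJ)/def2-SVP in the gas phase, and a barrier is counted from the separated molecules. The saddle point stands at a barrier of 24.1 kcal/mol in electronic energy above the separated molecules at ωB97M-V/def2-TZVP//B3LYP-D3(BJ)/def2-SVP in the gas phase. The blind forecast of 17.0 kcal/mol for the barrier in electronic energy above the separated molecules at ωB97M-V/def2-TZVP//B3LYP-D3(BJ)/def2-SVP in the gas phase came out 7.1 kcal/mol too low.

That bare figure is the bottom of a ladder, so I walk up it one rung at a time. The first rung brings a barrier of 25.2 kcal/mol in electronic energy with zero-point energy above the separated molecules at ωB97M-V/def2-TZVP//B3LYP-D3(BJ)/def2-SVP in the gas phase. The second brings a barrier of 24.7 kcal/mol in enthalpy above the separated molecules at ωB97M-V/def2-TZVP//B3LYP-D3(BJ)/def2-SVP in the gas phase. The third brings a barrier of 38.6 kcal/mol in free energy (harmonic, 1 atm) above the separated molecules at ωB97M-V/def2-TZVP//B3LYP-D3(BJ)/def2-SVP in the gas phase. The fourth brings a barrier of 39.3 kcal/mol in free energy (low modes after Grimme, 1 atm) above the separated molecules at ωB97M-V/def2-TZVP//B3LYP-D3(BJ)/def2-SVP in the gas phase.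

The standard state of a free energy for dissolved species is the reference to which every species is referred, a fixed molar concentration in place of a fixed gas pressure. On that footing the step has a barrier of 36.7 kcal/mol in free energy (harmonic, 1 M) above the separated molecules at ωB97M-V/def2-TZVP//B3LYP-D3(BJ)/def2-SVP in the gas phase. Its counterpart is a barrier of 37.4 kcal/mol in free energy (low modes after Grimme, 1 M) above the separated molecules at ωB97M-V/def2-TZVP//B3LYP-D3(BJ)/def2-SVP in the gas phase.

Next question: what do other methods say on the same structures? With the saddle point and the minima on both sides kept as optimised at B3LYP-D3(BJ)/def2-SVP, the barrier in electronic energy above the separated molecules in the gas phase comes to 13.1 kcal/mol at B3LYP-D3(BJ)/def2-SVP, 18.0 kcal/mol at M06-2X/6-31G(d), 19.6 kcal/mol at PBE0-D3(BJ)/def2-TZVP, 19.0 kcal/mol at ωB97X-D/def2-SVP and 24.1 kcal/mol at ωB97M-V/def2-TZVP. Method by method, in electronic energy in the gas phase, the change from B3LYP-D3(BJ)/def2-SVP to M06-2X/6-31G(d)//B3LYP-D3(BJ)/def2-SVP raises the barrier, counted from the separated molecules, by 4.9 kcal/mol. Next, in electronic energy in the gas phase, the change from B3LYP-D3(BJ)/def2-SVP to PBE0-D3(BJ)/def2-TZVP//B3LYP-D3(BJ)/def2-SVP raises the barrier, counted from the separated molecules, by 6.5 kcal/mol. In electronic energy in the gas phase, the change from B3LYP-D3(BJ)/def2-SVP to ωB97X-D/def2-SVP//B3LYP-D3(BJ)/def2-SVP raises the barrier, counted from the separated molecules, by 5.9 kcal/mol.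

Last, where the step leads. The step has a -43.6 kcal/mol reaction energy in electronic energy between the minima at the two ends of the path at ωB97M-V/def2-TZVP//B3LYP-D3(BJ)/def2-SVP in the gas phase. It also has a -51.8 kcal/mol reaction energy in electronic energy between the minima at the two ends of the path at B3LYP-D3(BJ)/def2-SVP in the gas phase. Then there is a -51.7 kcal/mol reaction energy in electronic energy between the separate, relaxed molecules of the two sides at ωB97M-V/def2-TZVP//B3LYP-D3(BJ)/def2-SVP in the gas phase. The blind forecast of -38.0 kcal/mol for the reaction energy in electronic energy between the separate, relaxed molecules of the two sides at ωB97M-V/def2-TZVP//B3LYP-D3(BJ)/def2-SVP in the gas phase came out 13.7 kcal/mol too high.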